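`C[O:3][C:9]Cl.C[Si](C)(C)C[SiH3:7]`

In the drawing, C9 carries only two groups, a chlorine and a methoxy group joined through O3, and it has no hydrogen yet. Si7 carries three hydrogens, H7 among them, and a methylene that leads on to a trimethylsilyl group. The change as drawn is `C[O:3][C:9]Cl.C[Si](C)(C)C[SiH3:7]>>C[Si](C)(C)C[SiH2:7][C@H:9](Cl)[O:3]C`. Partner A is `C[O:3][C:9]Cl`, which bears O3 and C9, and partner B is `C[Si](C)(C)C[SiH3:7]`, which bears H7 and Si7. As drawn, from left to right, this step is an insertion of a singlet carbene into the Si-H bond of a hydrosilane.

Reading one side against the other, C9-Si7 and C9-H7 are the new bonds, and Si7-H7 is lost. C9 ends up holding four groups: the chlorine, the methoxy group, the former H7 and the silyl group. Before I care about any energy, I want two things from the structures. How long are these three bonds at the transition state? And which partner gives electrons to which?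

For the geometry, the optimised structure has 2.07 Å for C9-Si7 and 1.76 Å for C9-H7 and 1.60 Å for Si7-H7 at the transition state. For scale, the ends of the path have an Si7-H7 distance of 1.50 Å at the reactant end of the path, a C9-Si7 distance of 1.91 Å at the product end of the path and a C9-H7 distance of 1.10 Å.

Distances alone are hard to compare across three different bonds, so bond orders are the next thing to read. The bond orders are of Wiberg's kind, in the IAO basis and the charges are IAO charges, at B3LYP-D3(BJ)/def2-SVP. How far has each new bond come? C9-Si7 has made 60% of its change in bond order at the transition state, while C9-H7 has made 36% of its change in bond order. Turning to the bond that breaks, Si7-H7 has made 41% of its change in bond order. Set against that breaking bond, C9-Si7 is further along than Si7-H7 at the transition state. Which of the two new bonds carries the greater share of bonding at this point? The bond order of C9-H7 at the transition state, 0.33, is smaller than that of C9-Si7, 0.51. The oxygen sits right on the reacting carbon, and its link deserves a look too: the calculation has an O3-C9 bond order of 1.31 at the transition state.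

Where between the two ends does this point lie? The three forming and breaking bonds have made 45% of their change in bond order on average, and this is a central transition state. Does the path stop anywhere on the way? The path has a single stage, with a synchronicity of 0.84 at the transition state.

Now the electrons. Two pairings of filled and empty orbitals are open here, and the gap from the HOMO of partner A to the LUMO of partner B at B3LYP-D3(BJ)/def2-SVP, 7.4 eV, is larger than the gap from the HOMO of partner B to the LUMO of partner A at B3LYP-D3(BJ)/def2-SVP, 6.3 eV. The charges on the reacting atoms come next. On the silicon, the calculation has Si7 with a charge of 0.63 e at the reactant end of the path and Si7 with a charge of 0.75 e at the transition state. For the carbon, the values are C9 with a charge of 0.00 e at the reactant end of the path and C9 with a charge of -0.04 e at the transition state. The hydrogen on the move shows H7 with a charge of -0.16 e at the reactant end of the path and H7 with a charge of -0.09 e at the transition state.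

Only now comes the question a bench chemist asks straight away: how high is the climb? For the energies, what follows is electronic energy at ωB97X-D/def2-TZVP on geometries from B3LYP-D3(BJ)/def2-SVP in the gas phase, with each barrier counted from the complex of the two partners, wherever nothing else is named. The step costs a 12.2 kcal/mol barrier above the complex of the two partners, in electronic energy at ωB97X-D/def2-TZVP//B3LYP-D3(BJ)/def2-SVP in the gas phase. And where does it end? Beyond the top comes a reaction energy that comes to -57.8 kcal/mol between the minima at the two ends of the path, in electronic energy at ωB97X-D/def2-TZVP//B3LYP-D3(BJ)/def2-SVP in the gas phase.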